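Start from the drawing: `C[C:4]#[N+:3][CH-:5]/[C:8](C(F)F)=[N:6]/C>>C[c:4]1[n:3][cH:5][c:8](C(F)F)[n:6]1C`. A methyl group sits on C4 and a second methyl group on N6, the difluoromethyl group sits on C8, and C5 bears one hydrogen. N3 carries no group of its own. As drawn, from left to right, this step is a ring closure of a C-imidoyl nitrile ylide to an imidazole.

The reactant is one open chain of five atoms in the order C4, N3, C5, C8, N6, with a methyl group at each end. C4, N3 and C5 are the nitrile ylide part: C4-N3 is drawn as a triple bond, N3 has a formal plus charge, and C5 has a formal minus charge, for a neutral molecule overall. C8 and N6 are the imidoyl part, with C8-N6 drawn as a double bond. C5-C8 is drawn as a single bond and links the two parts. C4 and N6 are the two ends of the chain, and the drawing has no bond between them.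

C4-N6 forms, and that is the one new bond; nothing breaks as drawn. C5-C8 rises to a double bond, C8-N6 drops to a single bond, and C4-N3 drops to a double bond. What is new in the product is a five-membered ring with no formal charges. In it C4 bears its methyl group between N3 and N6, and N6 bears its methyl group beside the ring bond to C8.

On geometries from B3LYP-D3(BJ)/def2-SVP throughout: electronic energies in the gas phase, with barriers from the reactant at its lowest located minimum. The barrier of this step: 1.5 kcal/mol at B3LYP-D3(BJ)/def2-SVP; 0.7 kcal/mol at ωB97M-V/def2-TZVP; the move, -0.8 kcal/mol. Its class, 43 steps computed alike, has a median of -0.5 kcal/mol for that change, with eight of ten from -0.9 kcal/mol to +1.0 kcal/mol: this step lies inside that span. Between B3LYP-D3(BJ)/def2-SVP and ωB97M-V/def2-TZVP the class's median move is small, -0.5 kcal/mol: on a next step of this class computed alike it is the allowance that counts: 1.5 kcal/mol around the barrier at B3LYP-D3(BJ)/def2-SVP with the median added, as in eight of ten or more of these steps. For this step the sum is 1.0 kcal/mol and the barrier at ωB97M-V/def2-TZVP 0.7 kcal/mol: 0.3 kcal/mol apart, within the allowance; without the median added the miss is 0.8 kcal/mol; this step is itself among the 43 steps counted.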